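In `C[C@H]1OC[CH2:6][C@H:8]1[OH:7]>>C[C@@H](OC[CH3:6])[CH:8]=[O:7]` a hydroxyl group, O7-H7, sits on the ring carbon C8, and the ring methylene carbon C6 is bonded directly to C8. In this step a carbon-hydrogen bond forms, a carbon-carbon bond breaks, a hydrogen-oxygen bond breaks and a carbon-oxygen single bond becomes a double bond; the steps of its class, steps that start from one molecule, taken from two public data sets and computed anew, all share this pattern of bonds between the same elements. Of a structure only the changing bonds, and which of them have an atom in common, decide on membership; 10 non-hydrogen atoms is the largest member's size.

What is the reactant? It is `C[C@H]1OC[CH2:6][C@H:8]1[OH:7]`, a tetrahydrofuran: a saturated five-membered ring of four carbons and one oxygen, with a secondary alcohol at C8. Besides its hydroxyl group, C8 bears one hydrogen and is bonded to the ring carbon that carries a methyl group and the ring oxygen. C6 bears two hydrogens, and its other ring neighbour is the methylene group on the ring oxygen.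

Which bonds change? C6-C8 breaks, and this opens the ring. O7-H7 breaks and C6-H7 forms. C8-O7 rises to a double bond. At the saddle point the reacting atoms C6, H7, O7 and C8 form a ring of four atoms.

What is the product? It is `[CH3:6]CO[C@H](C)[CH:8]=[O:7]`, an open chain. C6 is now the methyl end of an ethoxy group. C8 is an aldehyde carbon that bears O7 and one hydrogen.

In this class one molecule passes through the saddle point; level, geometries and harmonic frequencies: B3LYP-D3(BJ)/def2-SVP, gas phase; both barriers count from the minimum at the reactant end of the path. A barrier with zero-point energy is the electronic barrier plus the change in the energy that vibrations retain at absolute zero. This step's barrier goes from 85.2 kcal/mol in electronic energy to 79.8 kcal/mol with zero-point energy: by -5.4 kcal/mol. 191 steps of the class are counted: their median correction is -4.9 kcal/mol, and four of five run from -5.7 kcal/mol to -3.9 kcal/mol; this step's correction lies inside that range. On a further step of the class take 4.9 kcal/mol off the electronic barrier and keep a margin of 1.0 kcal/mol: that held in at least four of five counted steps. Here: 80.3 kcal/mol with the median correction, 79.8 kcal/mol by the calculation: 0.5 kcal/mol apart, inside the margin.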